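`C[S@+:1]([CH2-:3])[CH2:6][CH2:4]c1cccc(Cl)c1`

The bonds H4-C3, H4-C4 and C6-S1 are the ones to be made and broken in `C[S@+:1]([CH2-:3])[CH2:6][CH2:4]c1cccc(Cl)c1>>C[S:1][CH3:3].Clc1cccc([CH:4]=[CH2:6])c1`. The step drawn here, read from left to right, is an alpha',beta elimination of a free sulfonium ylide over five centres, the ylide carbon taking the beta hydrogen, giving an alkene and a sulfide. The reactant, `[CH2-:3][S@@+:1](C)[CH2:6][CH2:4]c1cccc(Cl)c1`, has a sulfonium centre at S1, which carries the formal positive charge. Three carbons are attached to S1: a methyl group, the methylene carbon C3, which carries the formal negative charge, and the methylene carbon C6 of a two-carbon chain. C6 is bonded to C4, the benzylic carbon, which holds H4, one further hydrogen and a benzene ring with a chlorine atom meta to the chain. Along the chain, S1, C6 and C4 stand between C3 and H4. The H4-C4 bond breaks, and the C6-S1 bond breaks. The products are `C[S:1][CH3:3]` and `[CH2:6]=[CH:4]c1cccc(Cl)c1`. The new H4-C3 bond turns C3 into a methyl carbon, and S1, now uncharged, bears two methyl groups in dimethyl sulfide. C4-C6 rises to a double bond, and C4 and C6 form the vinyl group on the ring of meta-chlorostyrene. The two barriers told here count from the reactant at its lowest located minimum; in this class one molecule passes through the saddle point; all at B3LYP-D3(BJ)/def2-SVP in the gas phase, the geometries and harmonic frequencies too. At absolute zero the vibrations still hold energy, the zero-point energy; its change up to the saddle point corrects the electronic barrier. This step's barrier is 9.5 kcal/mol in electronic energy and 7.2 kcal/mol with zero-point energy: a correction of -2.3 kcal/mol. Four in five of 62 counted steps of the class show a correction from -2.4 kcal/mol to -1.9 kcal/mol, median -2.2 kcal/mol; this step's correction lies inside that range. A margin of 0.3 kcal/mol around the electronic barrier less 2.2 kcal/mol took in at least four in five of these steps: keep it for a further step. Applied here the rule yields 7.3 kcal/mol, the calculation 7.2 kcal/mol; that leaves 0.1 kcal/mol, which is inside the margin. B3LYP-D3(BJ)/def2-SVP puts this step's electronic barrier too low: on the same geometries ωB97M-V/def2-TZVP gives 17.0 kcal/mol.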